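Start with what sits around the reacting atoms. In the azide `N#CC[N:5]=[N+:2]=[N-:1]` the substituted nitrogen N5 carries a methylene group that bears a cyano group, N2 is the central nitrogen and N1 is the free end. In the alkene `[CH2:4]=[CH:8]NC(C)=O` the carbon C8 carries the nitrogen of an acetamido group, and C4 is the unsubstituted methylene end. Two bonds form, N5-C4 and N1-C8, and the product `CC(=O)N[C@@H:8]1[CH2:4][N:5](CC#N)[N:2]=[N:1]1` is a ring of five atoms in which C8 stands between the amide nitrogen and N1. The double bonds C4-C8 and N5-N2 each drop to a single bond.

The forecaster reasoned that the cyano group pulls electron density away from the azide. It reasoned that the amide nitrogen pushes density into the double bond, so that the two partners would suit each other. The forecaster thought that azides add slowly to ordinary alkenes, and it expected this pairing to ease the climb without removing it. For the reaction energy the forecaster argued that two pi bonds would be traded for two sigma bonds to nitrogen. It expected the loss of conjugation in both partners to take back a part of that gain.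

Now the energies need a convention: barriers are counted from the separated molecules; unless something else is named they are given in electronic energy, in the gas phase, at ωB97M-V/def2-TZVP//B3LYP-D3(BJ)/def2-SVP. For this saddle point the calculation gives a barrier of 19.1 kcal/mol in electronic energy above the separated molecules at ωB97M-V/def2-TZVP//B3LYP-D3(BJ)/def2-SVP in the gas phase. The blind forecast of 18.0 kcal/mol for the barrier in electronic energy above the separated molecules at ωB97M-V/def2-TZVP//B3LYP-D3(BJ)/def2-SVP in the gas phase came out 1.1 kcal/mol too low, which counts as a hit. On the way to the triazoline ring the same treatment yields a reaction energy of -31.7 kcal/mol in electronic energy between the separate, relaxed molecules of the two sides at ωB97M-V/def2-TZVP//B3LYP-D3(BJ)/def2-SVP in the gas phase. As for that quantity, the blind forecast of -31.0 kcal/mol for the reaction energy in electronic energy between the separate, relaxed molecules of the two sides at ωB97M-V/def2-TZVP//B3LYP-D3(BJ)/def2-SVP in the gas phase came out 0.7 kcal/mol too high, which counts as a hit.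

From where does one count? The two partners can meet in a complex ahead of the saddle point, and with that as the zero the computed value is a barrier of 26.2 kcal/mol in electronic energy above the complex of the two partners at ωB97M-V/def2-TZVP//B3LYP-D3(BJ)/def2-SVP in the gas phase.

Next comes the level of theory: keeping the structures of the saddle point and of the minima on both sides as B3LYP-D3(BJ)/def2-SVP gave them, the barrier in electronic energy above the separated molecules in the gas phase is 12.8 kcal/mol at B3LYP-D3(BJ)/def2-SVP, 11.6 kcal/mol at B3LYP-D3(BJ)/6-31G(d), 15.6 kcal/mol at M06-2X/6-31G(d), 17.1 kcal/mol at ωB97X-D/def2-SVP and 19.1 kcal/mol at ωB97M-V/def2-TZVP.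

The surrounding medium is the remaining setting. For acetonitrile, going from the gas phase to the SMD (solvation model based on density) continuum model of acetonitrile at B3LYP-D3(BJ)/def2-SVP, in electronic energy, raises the barrier, counted from the separated molecules, by 2.1 kcal/mol. For toluene, going from the gas phase to the SMD (solvation model based on density) continuum model of toluene at B3LYP-D3(BJ)/def2-SVP, in electronic energy, moves the barrier, counted from the separated molecules, by 0.5 kcal/mol, which counts as about the same.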